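Start with what holds on both sides of the step: in `c1[cH:2][c:3]([c:1](C([F:9])(F)F)cc1)-[c:6]1[n:7]([CH3:8])c([C@]23CC[C@](CC3)(CCS(C(C)(C)C)(=O)=O)CC2)n[n:4]1`, compound P, and in `C1N(CCC(C1)C)c1[n:17][c:19]([c:20]([c:12](C)n1)[N+:16](=[O:13])[O-])-[n:10]1[cH:18]cn[c:11]1[CH3:15]`, compound Q, every bond and every group stays in place, and the only event is a turn about one ring-to-ring bond. In each the step is a turn around the bond that joins two aromatic rings, by way of the flat form. Alike at the moving part: each axis is one bond between aromatic rings, with a ring of the azole family on one side and a six-atom ring on the other. Different at the moving part: compound P pairs a triazole with a benzene ring through a bond between carbons, while compound Q pairs an imidazole with a pyrimidine through a bond from nitrogen to carbon. OrbMol v2 (a neural network potential) yielded both geometries and energies. First take compound P, and read the edges before any energy. Of the four atoms beside the axis of compound P, N4 is bare, N7 bears a methyl group, C2 bears a hydrogen and C1 bears a trifluoromethyl group. In the flat form of compound P N7 lines up with C2, and N4 with C1. The measure is gas-phase electronic energy, from the starting form. The path crosses a saddle point 11.1 kcal/mol above the start for compound P. One starting conformer of each molecule was followed. The twist about C6-C3 of compound P goes from about 85° at the start to 0° at the saddle and to about 80° at the end. The dihedral angle N7-C6-C3-C1 of compound P measures 180° at the transition state. For the contacts, H8 sits on the methyl group of N7, H2 sits on C2, and F9 belongs to the trifluoromethyl group on C1. Where N7 of compound P passes C2, H8···H2 closes to 2.01 Å at the transition state. Where N4 of compound P passes C1, the nearest approach is N4···F9 at 2.69 Å. At the transition state the angle N4-C6-C3 of compound P comes to 123°; it is 125° at the start and 125° at the end. C6-C3 of compound P stays at 1.48 Å throughout. The end minus the start of compound P comes to 0.2 kcal/mol, and the two count as level. The potential was trained to match ωB97M-V with def2-TZVPD. Now the other drawing, where the pyrimidine carries the nitro group. Next to the axis of compound Q, C20 bears a nitro group, N17 is bare, C11 bears a methyl group and C18 bears a hydrogen. In the flat form of compound Q C11 lines up with N17, and C18 with C20. Next comes a saddle point 4.2 kcal/mol above the start for compound Q. The angle between the two ring planes of compound Q reads 2° at the transition state, against about 40° at the start and about 40° at the end. The torsion C11-N10-C19-C20 of compound Q measures -176° at the saddle. Here H15 sits on the methyl group of C11, H18 sits on C18, and N16 is the nitrogen of the nitro group. On the edge where C11 of compound Q faces N17, the closest contact at the transition state is H15···N17 at 2.59 Å. Where C18 of compound Q passes C20, the nearest approach is H18···N16 at 2.23 Å. The group joined through C20-N16 of compound Q turns as well. N10-C19 of compound Q keeps the value 1.40 Å from start to end. A single saddle point was found in each molecule, and more may exist. The end minus the start of compound Q comes to 0.1 kcal/mol, and the two count as level. Compound P has the higher barrier, 6.9 kcal/mol above that of compound Q. Away from the axes the two drawings part as well: compound P has a bicyclic cage carrying a sulfonyl chain, and compound Q has a methylpiperidine on its pyrimidine. These are different molecules, so a gap in barrier need not come from the axis alone.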